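A: Seeing `[H]/N=[CH:1]\[O:4][N:7](C)C` next to `[H]/N=[CH:1]\[N+:7](C)(C)[O-:4]`, the forecaster thought at once of a shift of C1 from O4 to its neighbour N7. The oxygen and the nitrogen stay joined on both sides of the arrow, so the three reacting atoms must close a ring of three at the saddle point.

B: And what did it make of that ring?

A: The forecaster pictured the lone pair on N7 reaching for C1 while electron density would move onto O4. The forecaster reasoned that a single electron pair passing across such a tight ring should cost a great deal of energy. It thought that the imine double bond on C1 might ease the passage somewhat. The forecaster concluded that the barrier should still be very high.

B: Where on the path did it put the saddle point?

A: The forecaster argued that a product with separated formal charges, without any solvent around it, should lie well above the neutral reactant. From that climb it inferred that the transition state would be late and would look like the product.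

B: And the two distances?

A: The forecaster assumed that both partial bonds in a three-centre arrangement would be long. It expected the breaking bond to be the more stretched of the two, and it expected the forming bond to be a little shorter.

B: Then let us take the geometry. What does the drawing fix before any number?

A: N7-C1 forms and C1-O4 breaks, in the same step, and N7 ends with four substituents and a formal positive charge while O4 carries the negative one. On the course of the reaction, the path has a single stage.

B: How close has the nitrogen come to the carbon?

A: The calculation gives N7-C1 measuring 1.58 Å at the transition state, and the finished bond shows N7-C1 measuring 1.49 Å at the product end of the path. On this distance: the blind forecast of 1.88 Å for N7-C1 at the transition state came out 0.30 Å too long.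

B: And the bond to oxygen?

A: It starts with C1-O4 measuring 1.36 Å at the reactant end of the path, and the calculation then gives C1-O4 measuring 1.71 Å at the transition state. On this second distance: the forecast of 1.98 Å for C1-O4 came out 0.27 Å too long.

B: Lengths are one measure. How far has the bonding itself changed?

A: A convention comes in here: by bond order is meant the Wiberg bond order in the IAO basis, by charge the IAO charge, at B3LYP-D3(BJ)/def2-SVP. At the saddle point the calculation finds an N7-C1 bond order of 0.65 at the transition state and a C1-O4 bond order of 0.47. Counted as progress, N7-C1 has made 75% of its change in bond order, and C1-O4 has made 61% of its change in bond order.

B: And for the pair as a whole?

A: By the calculation, the two forming and breaking bonds have made 68% of their change in bond order on average, with a synchronicity of 0.90 at the transition state. On the position of the saddle point: the blind forecast that the transition state would be late holds: the saddle point is late.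

B: Does the charge go where the arrows send it?

A: For the oxygen the calculation gives a charge of -0.29 e on O4 at the reactant end of the path and a charge of -0.50 e on O4 at the transition state. For the nitrogen it gives a charge of -0.08 e on N7 at the reactant end of the path and a charge of 0.14 e on N7 at the transition state.

B: Now the energies. On what footing are they quoted?

A: Throughout, energies are given in electronic energy at ωB97M-V/def2-TZVP//B3LYP-D3(BJ)/def2-SVP in the gas phase, unless something else is named, and a barrier is counted from the minimum at the reactant end of the path. For the step from end to end the calculation gives a reaction energy in electronic energy between the minima at the two ends of the path at ωB97M-V/def2-TZVP//B3LYP-D3(BJ)/def2-SVP in the gas phase that comes to 26.0 kcal/mol.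

B: And how high is the climb to the three-membered ring?

A: The calculation gives a barrier in electronic energy above the minimum at the reactant end of the path at ωB97M-V/def2-TZVP//B3LYP-D3(BJ)/def2-SVP in the gas phase that comes to 41.6 kcal/mol. On the barrier: the blind forecast of 45.0 kcal/mol for the barrier in electronic energy above the minimum at the reactant end of the path at ωB97M-V/def2-TZVP//B3LYP-D3(BJ)/def2-SVP in the gas phase came out 3.4 kcal/mol too high.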